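The forecaster could see the two drawn molecules, the list of bonds that change, and the method that was to be applied; it could see no energy, no length and no bond order from the calculation. Partner A is `[CH2-:8][N+:3]#[C:1]c1ccc(OC)cc1`, which bears C1, N3 and C8, and partner B is `[CH2:5]=[CH:7]C(F)(F)F`, which bears C5 and C7. In partner A the anisyl ring is attached to C1, a triple bond is drawn from C1 to N3, and N3 carries a formal positive charge next to the formally negative methylene carbon C8. In partner B the trifluoromethyl group stands on C7, and C5 is the unsubstituted end of the double bond. In the product a ring of five atoms has closed. The bond C1-C5 forms and the bond C8-C7 forms, the drawn triple bond C1-N3 drops to a double bond, and the drawn double bond C5-C7 drops to a single bond.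

The forecaster reasoned that the occupied frontier orbital of partner A would be large on both terminal carbons, and it thought that the anisyl group would make the share on the carbon next to it the larger one. The forecaster argued that the trifluoromethyl group would pull down the empty orbital of partner B, and it pictured the largest lobe of that orbital on the unsubstituted carbon. From this pairing the contact between these two carbons was expected to be the shorter one at the saddle point. The other contact was expected to stay considerably longer, and the forecaster thought that the substituent on the alkene carbon would also keep the methylene carbon at a distance. The forecaster assumed that the gap between the interacting orbitals would be small, and it judged that partner A would bend toward the ring geometry at low cost. The climb from the complex of the two molecules should then be an easy one. A saddle point that looks like the starting molecules was expected to go with such a climb.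

The geometry comes before the energies. The optimised saddle point has a C1-C5 distance of 2.41 Å at the transition state, and the forecast of 2.25 Å for C1-C5 was 0.16 Å too short. For the second contact the same structure shows a C8-C7 distance of 2.64 Å; here the forecast of 2.75 Å for C8-C7 was 0.11 Å too long, which counts as a hit. The vibration along the path appears as a single imaginary frequency of 200i cm-1.

How far the bonds have come is a matter of bond orders, and a convention is needed: bond orders are Wiberg bond orders in the IAO basis and charges are IAO charges, at B3LYP-D3(BJ)/def2-SVP. Between the anisyl-bearing carbon and the methylene end of partner B, C1-C5 stands at 22% of its change in bond order at the transition state. At the other pair of carbons, C8-C7 stands at 17% of its change in bond order. On average the two forming bonds stand at 19% of their change in bond order. On the position of the saddle point along the path, the blind forecast that the transition state would be early holds: the transition state is early.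

The orbitals of the separate molecules can be set side by side as well: the gap from the HOMO of partner A to the LUMO of partner B at B3LYP-D3(BJ)/def2-SVP, 4.4 eV, is smaller than the gap from the HOMO of partner B to the LUMO of partner A at B3LYP-D3(BJ)/def2-SVP, 7.2 eV. The flow of charge between the molecules is given directly, since partner A has given up 0.17 e of charge at the transition state.

The energies remain, and they need their convention too: barriers are counted from the complex of the two partners; unless something else is named they are given in electronic energy, in the gas phase, at ωB97M-V/def2-TZVP//B3LYP-D3(BJ)/def2-SVP. The ring closure ends with a reaction energy in electronic energy between the minima at the two ends of the path at ωB97M-V/def2-TZVP//B3LYP-D3(BJ)/def2-SVP in the gas phase that comes to -77.8 kcal/mol. Counted from the free molecules, the 7.1 kcal/mol of electronic energy to distort partner A, the 4.1 kcal/mol of electronic energy to distort partner B and the electronic interaction energy of -14.2 kcal/mol between them add up to the barrier of -3.0 kcal/mol in electronic energy above the separated molecules at B3LYP-D3(BJ)/def2-SVP in the gas phase. From the complex, the calculation finds a barrier in electronic energy above the complex of the two partners at ωB97M-V/def2-TZVP//B3LYP-D3(BJ)/def2-SVP in the gas phase that comes to 4.2 kcal/mol. The blind forecast of 7.5 kcal/mol for the barrier in electronic energy above the complex of the two partners at ωB97M-V/def2-TZVP//B3LYP-D3(BJ)/def2-SVP in the gas phase was 3.3 kcal/mol too high.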